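What has to be broken and what has to be made in `CC(C)O[C:3]1=[CH:4][C@H:1]2O[C@@H:8]1[CH:9]=[CH:2]2>>CC(C)O[C:3]#[CH:4].o1[cH:1][cH:2][cH:9][cH:8]1`?

As drawn, from left to right, this step is a retro-Diels-Alder loss of an alkyne from a 7-oxanorbornadiene to a furan.

Two carbon-carbon bonds have to go: C1-C4 and C8-C3. The step joins no pair of atoms that stood apart in the reactant, and every other change is one of bond order, on a bond that is already there.

What does the reactant look like around these two bonds? The reactant `CC(C)O[C:3]1=[CH:4][C@@H:1]2[CH:2]=[CH:9][C@H:8]1O2` is a bicycle: a six-membered ring of carbon atoms, spanned by one bridging oxygen atom. Read round the carbon ring, the atoms run C1, C4, C3, C8, C9, C2 and back to C1. The oxygen atom is bonded to C1 and to C8, the two bridgehead carbons. Two double bonds stand in the ring as drawn, C3-C4 on one side of the bridge and C2-C9 on the other.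

What comes off, and what stays behind? Cutting C1-C4 and C8-C3 divides the carbon ring into a two-carbon fragment, C3 and C4, and a four-carbon fragment, C1, C2, C9 and C8, which keeps the oxygen atom. The two-carbon fragment leaves as the alkyne `[CH:4]#[C:3]OC(C)C`, and C3-C4 rises to a triple bond. The other fragment is the furan `[cH:9]1[cH:2][cH:1]o[cH:8]1`, a five-membered ring of four carbon atoms and one oxygen atom. In it, C1-C2 and C9-C8 gain double-bond character, and C2-C9 drops to a single bond.

Which groups sit on the reacting atoms? C3 bears the isopropoxy group, attached through its oxygen atom, and it is the one carbon of the ring with a substituent other than hydrogen. C4 carries a hydrogen atom. C1 and C8 each carry a hydrogen atom and the bridging oxygen, and next to them stand C2 and C9, the alkene carbons, each with its hydrogen atom. The two breaking bonds therefore start from like bridgeheads and differ at their other ends: C8-C3 ends at the carbon with the isopropoxy group, C1-C4 at the carbon with hydrogen.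

Where do these groups end up? The alkyne keeps the isopropoxy group on C3 and the hydrogen atom on C4. Each of the four carbon atoms of the furan bears one hydrogen atom.

At B3LYP-D3(BJ)/def2-SVP in the gas phase: electronic energies, counted from the minimum at the reactant end of the path; a bond's progress is the share made of its change in Wiberg bond order between the path's two ends. 40.1 kcal/mol up to the saddle point, +14.0 kcal/mol from end to end of the path. The saddle point has C1-C4 at 2.24 Å (bond order 0.35) and C8-C3 at 2.09 Å (bond order 0.39). At the saddle point the two breaking bonds have come 61% of their way on the mean; its class, 90 steps computed alike, has a median of 60%, with eight of ten from 59% to 62%: this step lies at the upper edge of that span, within a point of its end. Up to a reaction energy of +11.2 kcal/mol, their median, these steps make up the less uphill half, with saddle points at a median of 60%; the other half at 61%: within a point of each other: in this class the two halves do not part; this step is of the more uphill half. Three classes computed alike, in the order of their median reaction energies, each with that median and with the median of how far the bonds have come at its saddle points: a 1,3-dipolar cycloaddition of a sulfine (a thiocarbonyl oxide) to an alkyne, 405 steps: -57.5 kcal/mol, 30%; a four-electron ring opening of a 2H-oxete, 209 steps: -27.6 kcal/mol, 48%; this step's class, 90 steps: +11.2 kcal/mol, 60%. Within 2 points of the median of this step's class: there lie eight of ten or more of its steps, and so much a next step of the class has to allow for. At the more reliable ωB97M-V/def2-TZVP the median reaction energy for the 1,3-dipolar cycloaddition of a sulfine to an alkyne would be about -50 kcal/mol in place of -57.5 kcal/mol.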